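`C=CC[N+:7](=[CH2:6])[O-:8].C/[CH:3]=[CH:9]/C(F)(F)F`

N7 of the nitrone `C=CC[N+:7](=[CH2:6])[O-:8]` bears an allyl group beside its methylene end C6 and its oxygen O8; the alkene `C/[CH:3]=[CH:9]/C(F)(F)F` has a methyl group on C3 and a trifluoromethyl group on C9; the product side holds `C=CC[N:7]1[CH2:6][C@@H:9](C(F)(F)F)[C@H:3](C)[O:8]1`.

The step drawn here, read from left to right, is a 1,3-dipolar cycloaddition of a nitrone to an alkene.

In the nitrone, N7 carries a formal positive charge and is doubly bonded to C6, and O8, singly bonded to N7, carries a formal negative charge. In the alkene, a double bond joins C3 and C9, each of which bears one hydrogen. The right side holds one neutral molecule, a five-membered ring of N7, C6, C9, C3 and O8. Two bonds form: C6-C9 and O8-C3 are new on the product side. C6-N7 drops to a single bond, and C9-C3 drops to a single bond. No link between two atoms is gone. In the product, C6 is a ring methylene joined to N7 and C9. C9 bears the trifluoromethyl group and one hydrogen, and C3 bears the methyl group, one hydrogen and O8. C9 and C3 are drawn as stereocentres.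

By reaction energy is meant the difference between the separate, relaxed molecules of the two sides; only the level of the energy changes: the geometries are those of B3LYP-D3(BJ)/def2-SVP; electronic energies in the gas phase are used throughout. From B3LYP-D3(BJ)/def2-SVP to ωB97M-V/def2-TZVP this step's reaction energy goes from -33.5 kcal/mol to -36.1 kcal/mol; that is a shift of -2.6 kcal/mol. Among the 482 steps counted for this class, the same change of level shifts the reaction energy by -3.8 kcal/mol in the median, by -6.0 kcal/mol to -2.4 kcal/mol in eight of ten; this step is among those counted and lies inside that span. For a further step of this class, the estimate of the reaction energy at ωB97M-V/def2-TZVP is the value at B3LYP-D3(BJ)/def2-SVP less 3.8 kcal/mol, with a margin of 2.2 kcal/mol, that span's farthest reach from its median; the margin tells how well the one level can stand in for the other in this class, not how accurate either is. Applied to this step, the rule turns -33.5 kcal/mol into -37.3 kcal/mol (less 3.8 kcal/mol); the calculation at ωB97M-V/def2-TZVP has -36.1 kcal/mol; 1.2 kcal/mol apart, inside the margin.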